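`[BH3-:9][NH3+:4].COC(OC)[C:2](C(F)F)=[O:5]>>[BH2:9][NH2:4].COC(OC)[C@@H:2](C(F)F)[OH:5]`

`[BH3-:9][NH3+:4].FC(F)[C:2](c1ccccc1Cl)=[O:5]>>[BH2:9][NH2:4].FC(F)[C@H:2](c1ccccc1Cl)[OH:5]`

Taken from left to right as drawn, the one reaction is a transfer of two hydrogens from an amine borane to a carbonyl group and so is the other.

Both reactions share the amine borane on the left-hand side, with H9 on B9 and H4 on N4, and both share a ketone whose carbonyl carbon C2 bears a difluoromethyl group and is double-bonded to O5. On the right-hand side of each stand two neutral molecules: the boron-nitrogen compound, in which B9 and N4 carry no formal charge, and an alcohol. The right-hand side has two bonds that the left-hand side lacks: H9-C2 forms on the carbon and H4-O5 on the oxygen. Two bonds are gone: B9-H9 breaks and H4-N4 breaks. C2-O5 drops to a single bond, and C2 now carries four different groups. The one group that is changed stands on C2. In the dimethoxymethyl member it is a carbon bearing a hydrogen and two methoxy groups; in the 2-chlorophenyl member it is a benzene ring with chlorine on the ring carbon next to the point of attachment. On the left-hand side this group sits on the carbonyl carbon and on the right-hand side on the alcohol carbon: in both cases directly on C2, an atom whose bonds change.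

A difference of 1.0 kcal/mol or less is too close to call; above that, the lower reaction energy is the more negative or less positive one; the same structures, those optimised at B3LYP-D3(BJ)/def2-SVP, are used at both levels; what is compared throughout is the electronic reaction energy in the gas phase; right-hand side less left-hand side, taken between the separate, relaxed molecules of the two sides: that is either member's reaction energy.

At B3LYP-D3(BJ)/def2-SVP the dimethoxymethyl member shows a reaction energy of -31.1 kcal/mol, the 2-chlorophenyl member one of -27.6 kcal/mol: a difference of 3.5 kcal/mol, and the dimethoxymethyl member lies lower.

At ωB97M-V/def2-TZVP the reaction energy of the dimethoxymethyl member is -32.1 kcal/mol and that of the 2-chlorophenyl member -30.0 kcal/mol: a difference of 2.1 kcal/mol, and the dimethoxymethyl member lies lower.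

On paper, the 2-chlorophenyl member's reaction forwards and the dimethoxymethyl member's backwards add up to an exchange, whose energy is the 2-chlorophenyl member's reaction energy less the dimethoxymethyl member's.

On going from B3LYP-D3(BJ)/def2-SVP to ωB97M-V/def2-TZVP the reaction energy of the dimethoxymethyl member shifts by -1.0 kcal/mol, the one of the 2-chlorophenyl member by -2.4 kcal/mol; that takes the difference from +3.5 kcal/mol to +2.1 kcal/mol: a change of 1.4 kcal/mol.

Within the class (271 counted pairs from 249 reactions), the median shift of a reaction energy is 1.7 kcal/mol in size, the median change of a difference 0.5 kcal/mol; eight in ten differences change by 1.3 kcal/mol or less; ranking is possible at B3LYP-D3(BJ)/def2-SVP for 198 pairs: at ωB97M-V/def2-TZVP the ranking comes out the same in 183, opposite in none, too close to call in 15; this pair was itself counted.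

For one more pair from the class, no correction is applied: the difference at B3LYP-D3(BJ)/def2-SVP is taken over at ωB97M-V/def2-TZVP, and eight times out of ten that misses by 1.3 kcal/mol or less; the lower member stays the lower in 183 of 198 pairs that can be ranked; the 0.5 kcal/mol of a difference compares with 1.7 kcal/mol for a reaction energy on its own: at least double; the accuracy of either level is not what these counts test.

This pair's own difference changes by 1.4 kcal/mol between the two settings, outside the rule's 1.3 kcal/mol; the ranking is the same both times: the dimethoxymethyl member lies lower at B3LYP-D3(BJ)/def2-SVP and at ωB97M-V/def2-TZVP.

How often such an estimate holds was counted on some computed cases of the class; for further cases it may hold less often.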